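`C[C@H](CO[CH3:2])[CH:7]=[O:3]`

The forecaster thought first of a four-centre hydrogen shift, and it reasoned that the hydrogen-giving side has nothing that would open a roomier ring of reacting atoms. The forecaster pictured C2, H2, O3 and C7 squeezed into one tight array. It reasoned that the hydrogen would have to bridge two atoms that are themselves drawing near each other. The barrier was expected to be large for that reason, whatever the comfort of the five-membered ring in the product. The forecaster argued that the ether oxygen next to C2 would help somewhat, since its lone pair should weaken the neighbouring bond to hydrogen and should steady some positive character on C2. The forecaster judged the balance of bonds made and bonds given up to be moderately in the product's favour. Putting that beside the awkward bridge, the forecaster concluded that the transition state would be central. The new carbon-carbon bond was expected to be partly made there, and the forecaster pictured the bond from C2 to its hydrogen as substantially stretched.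

Now my own reading of the drawings, for later. The reactant is `COC[C@@H](C)C=O`, with labels `C[C@H](CO[CH3:2])[CH:7]=[O:3]`: a methoxy group, a methylene, a carbon bearing a methyl group, then the aldehyde. The product is `C[C@@H]1CO[CH2:2][C@@H:7]1[OH:3]`, a five-membered ring holding one oxygen, with a hydroxyl group on C7. Between the two drawings C2-C7 forms and closes the ring, O3-H2 forms, and C2-H2 breaks. The double bond C7-O3 drops to a single bond. The reacting atoms make a ring of four.

The energies at ωB97X-D3/def2-TZVP are enthalpies in the gas phase, each side as the set optimised it: the energies and the saddle point come from the data set of Grambow, Pattanaik and Green, which checked that the motion of the imaginary mode fits the bonds that change and reports no path followed down from the saddle point. Ours, at B3LYP-D3(BJ)/def2-SVP on the set's geometries, are the bond orders (Wiberg, IAO basis), the IAO charges and any energy named at that level.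

Geometry comes next. At the saddle point the calculation gives lengths of 1.95 Å for C2-C7 and 1.36 Å for O3-H2 and 1.36 Å for C2-H2 at the transition state. For reference, the calculation puts C2-H2 at 1.10 Å in the reactant. On the other side it has C2-C7 at 1.52 Å in the product and O3-H2 at 0.96 Å.

How far has each bond come, by bond order? The calculation finds that C2-H2 has made 70% of its change in bond order at the transition state. For the ring-closing bond, C2-C7 has made 44% of its change in bond order, and for the new bond to oxygen, O3-H2 has made 25% of its change in bond order. Comparing the breaking bond with each forming one: at the transition state, C2-H2 is further along than C2-C7, and C2-H2 is further along than O3-H2 at the transition state. Averaged, on average the three forming and breaking bonds stand at 46% of their change in bond order at the transition state. The calculation also gives a synchronicity of 0.75 at the transition state. The carbonyl bond shows a bond order of 1.15 for C7-O3 at the transition state.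

Where does the charge sit? The calculation gives 0.11 e on H2 in the reactant and -0.38 e on O3. At the saddle point it gives 0.37 e on H2 at the transition state and -0.66 e on O3. For the carbon that gives up the hydrogen it has -0.17 e on C2 in the reactant, then -0.20 e on C2 at the transition state. The saddle point has a single imaginary frequency of 1992i cm-1.

Energies. The calculation gives a 75.6 kcal/mol barrier above the reactant. It gives a reaction energy that comes to -6.2 kcal/mol. For the way back it gives a reverse barrier above the product that comes to 81.8 kcal/mol.

Verdicts, item by item. On the position of the transition state: the blind forecast that the transition state would be central holds: the transition state is central. On the ring-closing bond: the blind forecast of 2.10 Å for C2-C7 at the transition state was 0.15 Å too long, which counts as a hit. On the breaking bond: the forecast of 1.35 Å for C2-H2 was 0.01 Å too short, which counts as a hit. On the barrier: the blind forecast of 55.0 kcal/mol for the barrier was 20.6 kcal/mol too low.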